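Start with what hangs on the reacting atoms in `C[S:2][O:1][C@@H:6](c1ccoc1)[C:3]#[CH:5]`. C6 carries a furan ring, one hydrogen and the oxygen O1. C6 is also joined to C3, the inner carbon of a terminal alkyne, and C5 is the outer alkyne carbon with its hydrogen. O1 is bonded on to S2, and S2 carries a methyl group. The chain therefore runs from sulfur through oxygen and C6 out to the end of the triple bond, and its two ends, S2 and C5, are not bonded to each other in the reactant. No atom carries a formal charge in this drawing.

In `C[S@@:2]([CH:5]=[C:3]=[CH:6]c1ccoc1)=[O:1]` the methyl group and O1 are still on S2, and S2 now also holds C5, which gives sulfur three groups. The furan ring is still on C6, the hydrogen on C6 stays there, and so does the hydrogen on C5. Here too no atom carries a formal charge.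

The step drawn here, read from left to right, is a [2,3]-sigmatropic rearrangement of a propargylic sulfenate to an allenyl sulfoxide.

Laying the two drawings side by side, C5-S2 forms and C6-O1 breaks. C3-C6 rises to a double bond, O1-S2 rises to a double bond, and C5-C3 goes from a triple bond to a double bond. The furan ring stands on C6, but none of these changes lies within that ring. At the transition state the reacting atoms S2, O1, C6, C3 and C5 form a ring of five atoms.

From these structures one would expect everything to happen through that one cyclic transition state, in a single stage with no intermediate. The forecaster reasoned that the furan ring on C6 would feed electrons into that carbon as C6-O1 stretched; it thought this loosening would be cheap. Sulfur was thought to attach to C5 later, since the alkyne end should be only mildly nucleophilic and the methyl group should give no special help. On those lines C6-O1 was expected to change before C5-S2. The forecaster assumed a large driving force, with a weak oxygen-carbon link traded for a strong sulfur-oxygen bond. A strongly downhill step should have its transition state displaced toward the reactant side, and the forecaster judged it early. The forecaster inferred the height of the barrier from cyclic shifts of this kind with a donor on the carbon that loses its oxygen.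

Now follow the atoms along the path. Two places are worth watching all the way: the gap between C5 and S2 at one end of the ring, and the link between C6 and O1 at the other.

The level is B3LYP-D3(BJ)/def2-SVP in the gas phase and the energies are given in electronic energy, unless something else is named; a barrier is counted from the minimum at the reactant end of the path. By bond order is meant the Wiberg bond order in the IAO basis, by charge the IAO charge.

Take a point on the climb and look at both of those places there. At 25% of the stretch of the path in which the bonds change the electronic energy at B3LYP-D3(BJ)/def2-SVP in the gas phase is 16.3 kcal/mol above the minimum at the reactant end of the path, with C5-S2 at 2.69 Å (bond order 0.14), C6-O1 at 1.75 Å (0.62).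

Next comes the top of the climb. Where on the path does it lie? The transition state comes at 37% of the stretch of the path in which the bonds change. And how high is it? The calculation gives a barrier of 17.8 kcal/mol in electronic energy above the minimum at the reactant end of the path at B3LYP-D3(BJ)/def2-SVP in the gas phase. Right beside it stands a barrier of 21.6 kcal/mol in electronic energy above the minimum at the reactant end of the path at ωB97M-V/def2-TZVP//B3LYP-D3(BJ)/def2-SVP in the gas phase. On the height of the climb: the blind forecast of 18.0 kcal/mol for the barrier in electronic energy above the minimum at the reactant end of the path at B3LYP-D3(BJ)/def2-SVP in the gas phase was 0.2 kcal/mol too high, which counts as a hit. The blind forecast that the transition state would be early does not hold: judged by how far the bond changes have come, the transition state is central.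

How do the two bonds stand to each other at the top, and where on the path does each pass its midpoint? At the transition state, C6-O1 is further along than C5-S2. C6-O1 is half changed at 34% of the stretch of the path in which the bonds change. C5-S2 is half changed at 52% of that stretch. Turning to the sequence, the blind forecast that C6-O1 would change before C5-S2 along the path has the numbers leaning for it: they put C6-O1 ahead, though not by enough on every measure for a firm call. And the shape of the whole stretch? The forecast that the path would run in one stage holds: along the path the bonds change in one stage.

Past the saddle point the same two places in the ring are the ones to look at. On the far side, at 74% of the stretch of the path in which the bonds change the electronic energy at B3LYP-D3(BJ)/def2-SVP in the gas phase is 10.1 kcal/mol above the minimum at the reactant end of the path, with C5-S2 at 2.04 Å (bond order 0.64), C6-O1 at 2.37 Å (0.12). At 74% of that stretch the path is not yet at its end: the energy there lies 9.2 kcal/mol above the minimum at the product end of the path. That leaves a 0.9 kcal/mol reaction energy in electronic energy between the minima at the two ends of the path at B3LYP-D3(BJ)/def2-SVP in the gas phase. Oxidised sulfur needs a larger basis than def2-SVP. For steps of this kind the more reliable ωB97M-V/def2-TZVP puts the reaction energy about 8 kcal/mol lower than B3LYP-D3(BJ)/def2-SVP does, which would make it about -7 kcal/mol for this step. In electronic energy the step is therefore downhill, not uphill.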